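`CO/[CH:3]=[CH:9]/[CH:1]=[CH2:8].C[C:6](c1ccco1)=[S:2]>>CO[C@@H:3]1[CH:9]=[CH:1][CH2:8][C@@:6](C)(c2ccco2)[S:2]1`

`CC(=O)O/[CH:3]=[CH:9]/[CH:1]=[CH2:8].C[C:6](c1ccco1)=[S:2]>>CC(=O)O[C@H:3]1[CH:9]=[CH:1][CH2:8][C@:6](C)(c2ccco2)[S:2]1`

The two reactions drawn here belong to one class: read from left to right, each is a hetero-Diels-Alder reaction of a diene with a thiocarbonyl compound.

Single change between the two: the group on C3, methoxy in the methoxy member, acetoxy in the acetoxy member. In both, an oxygen ties the group to C3; past that oxygen comes a methyl in the methoxy member and an acetyl in the acetoxy member. Rest of the drawing is shared.

Diene: a chain of four carbons, C3, C9, C1, C8, drawn with C9-C3 and C8-C1 double and C1-C9 single. C8 is the bare methylene end, C3 the end carrying the group. Partner: a thiocarbonyl compound, C6 double-bonded to S2, with a methyl and a furan ring on C6. Neither the methyl nor the furan ring has a bond that changes in the drawing.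

Two bonds form in both reactions: C8-C6 joins the methylene end to the thiocarbonyl carbon, and C3-S2 joins the other end of the diene to sulfur. Nothing breaks as drawn. C6-S2, C9-C3 and C8-C1 each drop to a single bond, and C1-C9 rises to a double bond.

Note the position: the changed group sits directly on C3, a reacting atom and one end of the new bond C3-S2.

Products: a ring of six atoms, S2, C3, C9, C1, C8, C6, with sulfur in the ring and one double bond, C1-C9. C3 now holds the group and S2; C6 holds the methyl, the furan ring, S2 and C8. Both C3 and C6 are drawn as stereocentres.

Each structure is the one optimised in the gas phase, with the solvent model added by a single-point calculation; the zero of both barriers is the separated molecules; two barriers that lie 1.0 kcal/mol or less apart count as too close to call; all barriers here are electronic energies from one level, B3LYP-D3(BJ)/def2-SVP.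

In the gas phase, the methoxy member has a barrier of 7.5 kcal/mol and the acetoxy member one of 7.5 kcal/mol; to the tenth there is no gap: too close to call.

For the methoxy member the barrier in a conductor-like polarizable continuum model of acetonitrile is 8.1 kcal/mol, for the acetoxy member it is 9.9 kcal/mol: the methoxy member has the lower barrier, by 1.8 kcal/mol.

The change from the gas phase to the conductor-like model of acetonitrile moves the methoxy member's barrier by +0.6 kcal/mol and the acetoxy member's by +2.4 kcal/mol; the gap, the acetoxy member's barrier less the methoxy member's, goes from 0.0 kcal/mol to +1.8 kcal/mol: a move of 1.8 kcal/mol.

Taking the counted pairs of the class together, 80 pairs of 107 reactions, 0.8 kcal/mol is the median size of a barrier's move and 0.4 kcal/mol that of a gap's; eight of ten gaps move by 0.7 kcal/mol or less; where the gap is called in the gas phase, in 57 pairs, the order holds in the conductor-like model of acetonitrile in 55, turns in none and is too close to call in 2; this pair is among those counted.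

With a further pair of the class in view, the gap in the gas phase carries over to the conductor-like model of acetonitrile as it is, within 0.7 kcal/mol in eight cases of ten; a barrier by itself moves by 0.8 kcal/mol in the median, at least twice as far as a gap (0.4 kcal/mol); what is counted is what the change of medium does to a pair's gap, not the error of the continuum model.

Worked on this pair: a move of 1.8 kcal/mol, beyond the allowance of 0.7 kcal/mol; in the gas phase the two are too close to call; in the conductor-like model of acetonitrile the methoxy member has the lower barrier.

How often such an estimate holds was counted on some computed cases of the class; for further cases it may hold less often.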